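The reaction is `C[C:6](F)=[CH2:8].O=[N+]([O-])c1cccc([C:4](=[O:3])[O:10][OH:1])c1>>C[C@:6]1(F)[CH2:8][O:1]1.O=[N+]([O-])c1cccc([C:4]([OH:3])=[O:10])c1`. On the alkene, C6 carries a fluorine atom and a methyl group, and its neighbour C8 is a methylene end. On the other molecule, a chain of atoms runs from the carbonyl carbon C4 through O10 to O1, and O1 carries the hydrogen H1. C4 also holds the carbonyl oxygen O3 and a benzene ring, whose nitro group stands meta to C4.

The step drawn here, read from left to right, is an epoxidation of an alkene by a peracid (the Prilezhaev reaction).

Setting the two sides against each other, C8-O1 and C6-O1 form and close a three-membered ring in the product, and C8-C6 drops to a single bond. O1-O10 and O1-H1 break, and H1-O3 is the new bond on the acid side. C4-O3 drops to a single bond and O10-C4 rises to a double bond, so the carboxylic acid on the right has O10 as its carbonyl oxygen and O3 in its hydroxyl group.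

The saddle point between these two sides and the minima around it were optimised at B3LYP-D3(BJ)/def2-SVP, and every other level in this discussion is a single point on those geometries. How high is the barrier to this change, and how far does the number differ from one level to another? What does each level give for the energy between the two sides?

The level here is B3LYP-D3(BJ)/def2-SVP in the gas phase and the kind of energy electronic energy, save where another is named; a barrier is measured from the separated molecules.

Take the basis set alone: going from B3LYP-D3(BJ)/def2-SVP to B3LYP-D3(BJ)/def2-TZVP//B3LYP-D3(BJ)/def2-SVP, in electronic energy in the gas phase, raises the barrier, counted from the separated molecules, by 1.8 kcal/mol. A change of functional on the original basis set comes next: going from B3LYP-D3(BJ)/def2-SVP to PBE0-D3(BJ)/def2-SVP//B3LYP-D3(BJ)/def2-SVP, in electronic energy in the gas phase, raises the barrier, counted from the separated molecules, by 3.3 kcal/mol. A further functional on that basis set brings another shift: going from B3LYP-D3(BJ)/def2-SVP to ωB97X-D/def2-SVP//B3LYP-D3(BJ)/def2-SVP, in electronic energy in the gas phase, raises the barrier, counted from the separated molecules, by 9.4 kcal/mol. The remaining level changes functional and basis set at once: going from B3LYP-D3(BJ)/def2-SVP to M06-2X/def2-TZVP//B3LYP-D3(BJ)/def2-SVP, in electronic energy in the gas phase, raises the barrier, counted from the separated molecules, by 15.2 kcal/mol.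

Now the barriers themselves, in the same order. The step carries a 10.4 kcal/mol barrier in electronic energy above the separated molecules at B3LYP-D3(BJ)/def2-SVP in the gas phase. Beside it stands a 12.2 kcal/mol barrier in electronic energy above the separated molecules at B3LYP-D3(BJ)/def2-TZVP//B3LYP-D3(BJ)/def2-SVP in the gas phase. Next comes a 13.7 kcal/mol barrier in electronic energy above the separated molecules at PBE0-D3(BJ)/def2-SVP//B3LYP-D3(BJ)/def2-SVP in the gas phase. After that stands a 19.8 kcal/mol barrier in electronic energy above the separated molecules at ωB97X-D/def2-SVP//B3LYP-D3(BJ)/def2-SVP in the gas phase. The series closes with a 25.6 kcal/mol barrier in electronic energy above the separated molecules at M06-2X/def2-TZVP//B3LYP-D3(BJ)/def2-SVP in the gas phase.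

The energy between the two sides remains, again in that order. The step has a reaction energy of -53.3 kcal/mol in electronic energy between the separate, relaxed molecules of the two sides at B3LYP-D3(BJ)/def2-SVP in the gas phase. Beside it stands a reaction energy of -50.1 kcal/mol in electronic energy between the separate, relaxed molecules of the two sides at B3LYP-D3(BJ)/def2-TZVP//B3LYP-D3(BJ)/def2-SVP in the gas phase. Next comes a reaction energy of -58.7 kcal/mol in electronic energy between the separate, relaxed molecules of the two sides at PBE0-D3(BJ)/def2-SVP//B3LYP-D3(BJ)/def2-SVP in the gas phase. After that stands a reaction energy of -59.2 kcal/mol in electronic energy between the separate, relaxed molecules of the two sides at ωB97X-D/def2-SVP//B3LYP-D3(BJ)/def2-SVP in the gas phase. The series closes with a reaction energy of -57.8 kcal/mol in electronic energy between the separate, relaxed molecules of the two sides at M06-2X/def2-TZVP//B3LYP-D3(BJ)/def2-SVP in the gas phase. Outside that comparison, ωB97M-V/def2-TZVP, which benchmarks usually find more accurate, gives this step a barrier of 21.7 kcal/mol on the same geometries. ωB97M-V/def2-TZVP also gives this step a reaction energy of -54.8 kcal/mol, though there it is not clearly the better level.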